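Look at this step the way a forecaster with nothing but the structures looked at it: `O=C1CC[N+:3](=[CH2:2])[N-:9]1.C[C:6]#[C:8]C1OCCO1>>C[C:6]1=[C:8](C2OCCO2)[N:9]2C(=O)CC[N:3]2[CH2:2]1`. The forecaster thought at once that these two molecules should interact in only a weakly polarized way. Let us put a name to what you are looking at. The step drawn here, read from left to right, is a 1,3-dipolar cycloaddition of an azomethine imine to an alkyne. Partner A is `[CH2:2]=[N+:3]1CCC(=O)[N-:9]1`, which bears C2, N3 and N9, and partner B is `C[C:6]#[C:8]C1OCCO1`, which bears C6 and C8.

What can you read straight off the drawing? In partner A the carbon C2 is a methylene end, doubly bonded to N3, and N3 carries the formal positive charge. N9 carries the formal negative charge and is bonded to N3 and to the carbonyl carbon of the ring. In partner B a triple bond joins C6 and C8; C6 bears a methyl group and C8 bears the dioxolane ring. Which bonds must change? Two bonds form, C2-C6 and N9-C8, and a new ring closes through them. C2-N3 drops to a single bond, and the triple bond of partner B is drawn as a double bond in the product.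

How high should the climb be? The forecaster reasoned that the alkyne would carry no strong donor or acceptor. It thought that the methyl and acetal groups would be only mildly electron-releasing, but it was mistaken about the acetal, which is mildly electron-withdrawing by induction. It expected a barrier somewhat above what an activated alkyne would give, and it guessed one value for that barrier, counted from the complex of the two partners.

What about the two new bonds at the saddle point? The forecaster reasoned that the carbon terminus C2 would have the larger frontier coefficient. It thought that N9 would be delocalized into the carbonyl. It expected C2-C6 to be the shorter of the two forming bonds, and it guessed a length for each. And where on the path should the saddle point lie? The forecaster reasoned that both distances would still be far from those of finished single bonds. It expected the triple bond to have begun to bend only slightly. It concluded that the transition state should be early.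

Now open the calculation. What follows is electronic energy at ωB97M-V/def2-TZVP on geometries from B3LYP-D3(BJ)/def2-SVP in the gas phase, with each barrier counted from the complex of the two partners, wherever nothing else is named. Start with the frontier orbitals: the gap from the HOMO of partner A to the LUMO of partner B at B3LYP-D3(BJ)/def2-SVP, 7.1 eV, is larger than the gap from the HOMO of partner B to the LUMO of partner A at B3LYP-D3(BJ)/def2-SVP, 5.3 eV. What kind of path joins the two ends? The path runs in one stage, and its saddle point has a single imaginary frequency of 365i cm-1. How high does that saddle point stand? With the saddle point and the minima on both sides kept as optimised at B3LYP-D3(BJ)/def2-SVP, the barrier in electronic energy above the complex of the two partners in the gas phase comes to 15.8 kcal/mol at B3LYP-D3(BJ)/def2-SVP, 14.4 kcal/mol at B3LYP-D3(BJ)/6-31G(d), 15.2 kcal/mol at PBE0-D3(BJ)/def2-TZVP, 19.8 kcal/mol at ωB97X-D/def2-TZVP and 18.2 kcal/mol at ωB97M-V/def2-TZVP. The blind forecast of 19.0 kcal/mol for the barrier in electronic energy above the complex of the two partners at ωB97M-V/def2-TZVP//B3LYP-D3(BJ)/def2-SVP in the gas phase came out 0.8 kcal/mol too high, which counts as a hit. And the step as a whole? Between its two ends the path spans a reaction energy that comes to -49.1 kcal/mol between the minima at the two ends of the path, in electronic energy at ωB97M-V/def2-TZVP//B3LYP-D3(BJ)/def2-SVP in the gas phase.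

Now the geometry of the saddle point. Take the carbon end of the new ring. The optimised structure has C2-C6 at 2.17 Å at the transition state, with C2-C6 at 1.52 Å at the product end of the path to compare. The blind forecast of 2.25 Å for C2-C6 at the transition state came out 0.08 Å too long, which counts as a hit. Turn to the nitrogen end, where the structure has N9-C8 at 2.31 Å, with N9-C8 at 1.40 Å at the product end of the path to compare. The blind forecast of 2.45 Å for N9-C8 at the transition state came out 0.14 Å too long, which counts as a hit.

You need one convention for what comes next: the charges are IAO charges and the bond orders are of Wiberg's kind, in the IAO basis, at B3LYP-D3(BJ)/def2-SVP. How far have the forming bonds come at the saddle point? C2-C6 stands at 34% of its change in bond order at the transition state, and N9-C8 stands at 23% of its change in bond order. The two old bonds of the partners show a C2-N3 bond order of 1.39 and a C6-C8 bond order of 2.43. The same structure has a synchronicity of 0.80 at the transition state. The two forming bonds have made 28% of their change in bond order on average at the transition state. The blind forecast that the transition state would be early holds: this is an early transition state.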